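Two bonds have to be made and two broken in `C1CC1[NH2+:7][BH3-:3].CC(C)(F)[CH:6]=[O:8]>>C1CC1[NH:7][BH2:3].CC(C)(F)[CH2:6][OH:8]`: H7-N7 breaks and H7-O8 forms, carrying H7 from nitrogen to oxygen, and B3-H3 breaks and H3-C6 forms, carrying H3 from boron to carbon. The molecule that gives up both hydrogens is a borane adduct of cyclopropylamine, drawn with a formal positive charge on N7 and a formal negative charge on B3. N7 bears the three-membered carbon ring, H7 and one further hydrogen, and is bonded to B3, which bears H3 and two further hydrogens. The molecule that takes them up is an aldehyde. Its formyl carbon C6 bears one hydrogen and a double bond to O8, and stands next to a carbon that carries one fluorine and two methyl groups. In the same step C6-O8 drops to a single bond, giving an alcohol in which C6 now bears the former H3 and O8 bears the former H7. The other product is neutral as drawn, with one hydrogen on N7 and two on B3.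

Of this reaction's class 41 reactions are computed by us and summarised on a card (the numbers of one class's reactions, counted together); each is, as drawn, a transfer of two hydrogens from an amine borane to a carbonyl group; without exception they pair ammonia borane with an aldehyde whose formyl group stands on a saturated carbon, or a ketone, or an amine borane with formaldehyde, an aldehyde whose formyl group stands on a saturated carbon, or a ketone; their size: 8 to 11 non-hydrogen atoms in all. A barrier counts from the separated molecules; all energies are electronic, at ωB97M-V/def2-TZVP//B3LYP-D3(BJ)/def2-SVP in the gas phase. Eight of ten barriers of the card lie between 1.3 kcal/mol and 7.8 kcal/mol; the median is 3.4 kcal/mol. As an estimate for a member left out, the median of the others has a mean absolute error of 2.3 kcal/mol; for 46% of the members it lies within two kcal/mol. The card's estimate for this reaction, made without it, comes to 3.6 kcal/mol. Computed for this reaction itself, the barrier is 1.3 kcal/mol. This reaction's barrier falls at the lower edge of the span of eight of ten of the card's barriers, within 0.1 kcal/mol of that end. The estimate stands 2.3 kcal/mol too high, which is about as large as the 2.3 kcal/mol that the card errs by on the mean. At the saddle point, H7-O8 spans 1.31 Å to 1.44 Å over the card's middle eight tenths, is estimated at 1.38 Å and calculated at 1.44 Å; H3-C6 spans 1.37 Å to 1.42 Å over the card's middle eight tenths, is estimated at 1.40 Å and calculated at 1.41 Å; H7-N7 spans 1.11 Å to 1.18 Å over the card's middle eight tenths, is estimated at 1.14 Å and calculated at 1.11 Å; B3-H3 spans 1.35 Å to 1.38 Å over the card's middle eight tenths, is estimated at 1.36 Å and calculated at 1.36 Å.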